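`CC[C:9](C)=[N+:6]=[N-:3].COC(=O)OC[C:7]#[CH:8]`

Notes to self on this step. C9 carries a methyl and an ethyl group and is double-bonded to N6, with N3 at the far end of the diazo unit. On the other partner, C8 is the terminal alkyne carbon and still has its hydrogen, while C7 bears a methylene that links it to the methyl carbonate group. The reaction as drawn is `CC[C:9](C)=[N+:6]=[N-:3].COC(=O)OC[C:7]#[CH:8]>>CC[C@@:9]1(C)[N:6]=[N:3][CH:8]=[C:7]1COC(=O)OC`.

The step drawn here, read from left to right, is a 1,3-dipolar cycloaddition of a diazo compound to an alkyne.

The new bonds are C9-C7 and N3-C8, C9-N6 drops to a single bond, and C7-C8 drops from a triple to a double bond. The drawn product is a five-membered ring.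

How high should the barrier be from the structures alone? The forecaster reasoned that the two alkyl groups on C9 would make the dipole reactive. The forecaster judged the alkyne to be only weakly activated. The forecaster thought that joining C9 to C7 would cost some energy against the other orientation. The forecaster expected a further penalty from bending the linear triple bond. The forecaster reasoned that these penalties should go on top of a typical barrier for a diazo cycloaddition.

For the energy of the whole reaction, the forecaster reasoned that trading two pi bonds for two sigma bonds would be strongly downhill. The forecaster also reasoned that the high energy of the diazo group should add to that.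

Time to fix the convention. Here the level is ωB97M-V/def2-TZVP//B3LYP-D3(BJ)/def2-SVP in the gas phase, energies are told in electronic energy and a barrier is measured from the separated molecules, save where something else is named. The saddle point comes with a barrier of 9.3 kcal/mol at ωB97M-V/def2-TZVP//B3LYP-D3(BJ)/def2-SVP in the gas phase, in electronic energy, above the separated molecules. The blind forecast of 21.0 kcal/mol for the barrier in electronic energy above the separated molecules at ωB97M-V/def2-TZVP//B3LYP-D3(BJ)/def2-SVP in the gas phase came out 11.7 kcal/mol too high.

How much of this barrier depends on the method? Keeping the structures of the saddle point and of the minima on both sides as B3LYP-D3(BJ)/def2-SVP gave them, the barrier in electronic energy above the separated molecules in the gas phase is 5.6 kcal/mol at B3LYP-D3(BJ)/def2-SVP, 9.4 kcal/mol at ωB97X-D/6-311+G(d,p), 8.6 kcal/mol at ωB97X-D/def2-SVP, 11.5 kcal/mol at ωB97X-D/def2-TZVP and 9.3 kcal/mol at ωB97M-V/def2-TZVP. Now each method against the one that made the geometries. In the first comparison, going from B3LYP-D3(BJ)/def2-SVP to ωB97X-D/def2-SVP//B3LYP-D3(BJ)/def2-SVP, in electronic energy in the gas phase, raises the barrier, counted from the separated molecules, by 3.0 kcal/mol. The second comparison runs the same way: going from B3LYP-D3(BJ)/def2-SVP to ωB97X-D/6-311+G(d,p)//B3LYP-D3(BJ)/def2-SVP, in electronic energy in the gas phase, raises the barrier, counted from the separated molecules, by 3.8 kcal/mol. In the third, going from B3LYP-D3(BJ)/def2-SVP to ωB97X-D/def2-TZVP//B3LYP-D3(BJ)/def2-SVP, in electronic energy in the gas phase, raises the barrier, counted from the separated molecules, by 5.9 kcal/mol.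

Where does the step lead? The path ends with a reaction energy of -58.2 kcal/mol at ωB97M-V/def2-TZVP//B3LYP-D3(BJ)/def2-SVP in the gas phase, in electronic energy, between the minima at the two ends of the path. The geometry method gives a reaction energy of -53.5 kcal/mol at B3LYP-D3(BJ)/def2-SVP in the gas phase, in electronic energy, between the minima at the two ends of the path. The calculation also holds a reaction energy of -63.5 kcal/mol at ωB97M-V/def2-TZVP//B3LYP-D3(BJ)/def2-SVP in the gas phase, in electronic energy, between the separate, relaxed molecules of the two sides. The blind forecast of -40.0 kcal/mol for the reaction energy in electronic energy between the separate, relaxed molecules of the two sides at ωB97M-V/def2-TZVP//B3LYP-D3(BJ)/def2-SVP in the gas phase came out 23.5 kcal/mol too high.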